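`CC(C)([N+](=O)[O-])[C:1]#[CH:2].C[S:3][OH:8]>>CC(C)([N+](=O)[O-])/[CH:1]=[CH:2]/[S@@:3](C)=[O:8]`

`CC(C)(c1cccc(Cl)c1)[C:1]#[CH:2].C[S:3][OH:8]>>CC(C)(c1cccc(Cl)c1)/[CH:1]=[CH:2]/[S@:3](C)=[O:8]`

The pair shown is made of two reactions of a single class: from left to right as drawn, a syn addition of a sulfenic acid to an alkyne over five centres, giving the vinyl sulfoxide each time.

The nitro member and the 3-chlorophenyl member have the same second molecule on the left-hand side, the sulfenic acid, in which S3 bears a methyl group and O8, and O8 bears H8. The alkyne beside it has the same end in each case: C2 is the terminal carbon, and C1 is joined to a carbon atom that carries two methyl groups. The right-hand side of each reaction is a single molecule, the vinyl sulfoxide, with S3 on C2 and the former H8 on C1. In both members C1-H8 and C2-S3 are new bonds and O8-H8 is lost, so that O8 is bound to S3 alone. C1-C2 is a triple bond on the left-hand side and a double bond on the right-hand side, and S3-O8, as drawn, goes from a single bond to a double bond. The changed group is the remaining substituent on the carbon atom joined to C1: in the nitro member a nitro group, bound through its nitrogen, and in the 3-chlorophenyl member a phenyl ring, bound through a ring carbon and bearing chlorine in the meta position. This group stands on no atom whose bonds change, but on a neighbour of one: on both sides of each reaction, that one carbon atom separates it from C1.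

Lower means further towards the negative; at 1.0 kcal/mol or less apart, two reaction energies are too close to call; what is compared throughout is the reaction energy at B3LYP-D3(BJ)/def2-SVP in the gas phase; the structures of reactants and products were optimised once, at B3LYP-D3(BJ)/def2-SVP, and their harmonic frequencies come from that level too; one definition serves both members: right-hand side less left-hand side, taken between the separate, relaxed molecules of the two sides; the conditions behind a free energy are an ideal gas at 1 atm for each molecule, and 298.15 K; where two molecules become one, the free motion of two is traded for vibration in one, and the entropy so lost puts the reaction energy in free energy above the electronic one.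

For the reaction energy in electronic energy the calculation returns -28.5 kcal/mol for the nitro member and -26.5 kcal/mol for the 3-chlorophenyl member; the two differ by 2.0 kcal/mol, with the nitro member the lower.

Taken in free energy, the reaction energy is -13.2 kcal/mol in the nitro member's case and -11.0 kcal/mol in the 3-chlorophenyl member's; the two differ by 2.2 kcal/mol, with the nitro member the lower.

Run the 3-chlorophenyl member's reaction forwards and the nitro member's backwards, on paper: the energy of that exchange is the 3-chlorophenyl member's reaction energy less the nitro member's.

The shifts from electronic energy to free energy are +15.3 kcal/mol (the nitro member) and +15.5 kcal/mol (the 3-chlorophenyl member); with its sign, the difference is +2.0 kcal/mol before and +2.2 kcal/mol after the change, 0.2 kcal/mol apart.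

For 217 pairs from 172 reactions of the class, a pair's difference changes by a median of 0.4 kcal/mol, against 14.9 kcal/mol for a reaction energy alone, both as sizes; in eight pairs out of ten the change is 0.8 kcal/mol or less; a lower member is named in electronic energy in 144 pairs; in free energy that member stays lower in 135, gives way in none, and the call is too close in 9; this pair was itself counted.

On a further pair from this class, take the difference in free energy to be its value in electronic energy: within 0.8 kcal/mol of that value eight times out of ten; the ranking is kept in 135 of 144 ranked pairs; the 0.4 kcal/mol of a difference compares with 14.9 kcal/mol for a reaction energy on its own: at least double; whether the harmonic treatment is right in itself, these counts do not say.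

This pair: a change of 0.2 kcal/mol in the difference, within the 0.8 kcal/mol that covers eight pairs in ten; the nitro member stays the lower member, in electronic energy and in free energy.

How often such an estimate holds was counted on some computed cases of the class; for further cases it may hold less often.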